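`C[N:2](C)[C:3]#N.N/[N:1]=[CH:4]/N`

Start with the ring of four atoms at the saddle point, N1, N2, C3 and C4, in which the bonds of this step change, and keep it in view as you read the reaction: `C[N:2](C)[C:3]#N.N/[N:1]=[CH:4]/N>>C[N:2](C)[N:1](N)[CH:4](N)[C:3]#N`. The steps of one class all share one pattern of changing bonds between the same elements; in this step a carbon-carbon bond forms, a nitrogen-nitrogen bond forms, a carbon-nitrogen bond breaks and a carbon-nitrogen double bond becomes a single bond; the members are steps that start from two molecules, taken from a public data set and computed anew. In the steps of one class the same bonds change and the same ones share an atom; the members have at most 10 non-hydrogen atoms. What do you have on the left? One molecule is dimethylcyanamide: N2 carries two methyl groups and is bonded to C3, the carbon of the cyano group, which has a triple bond to a terminal nitrogen. The other is an open chain of four heavy atoms: N1 is double-bonded to C4, N1 carries an amino group, and C4 carries a second amino group and one hydrogen. Which bond breaks? You can read it off the two sides: N2-C3 breaks, and the dimethylamino nitrogen parts from the cyano carbon. Where do those two atoms find their new partners? C3-C4 forms as a new bond, N2-N1 forms as a new bond, and C4-N1 drops to a single bond. What is new in the product? N1 now bears the dimethylamino nitrogen N2, and C4 now bears the cyano group, beside its amino group and its hydrogen. One level throughout, B3LYP-D3(BJ)/def2-SVP, gas phase, geometries and harmonic frequencies included; in this class two molecules meet at the saddle point; each barrier is taken from the separated molecules. A barrier with zero-point energy is the electronic barrier plus the change in the energy that vibrations retain at absolute zero. This step has an electronic barrier of 56.6 kcal/mol; with zero-point energy it stands at 57.1 kcal/mol: a correction of +0.5 kcal/mol. Among 44 steps of this class the correction runs from 0.0 kcal/mol to +1.3 kcal/mol in four cases of five, with +0.7 kcal/mol as its median; the step told here lies inside that range. Adding 0.7 kcal/mol to the electronic barrier of each of these steps gave the one with zero-point energy to within 0.7 kcal/mol in at least four cases in five: the margin to keep. Checked on this step itself: 57.3 kcal/mol from the rule, 57.1 kcal/mol from the calculation, a distance of 0.2 kcal/mol, inside the margin.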